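`C[c:9]1[cH:1][cH:8]c(=O)o[cH:5]1.c1csc([C:2]#[CH:3])c1>>C[C:9]1=[CH:1][C@@H:8]2C(=O)O[C@H:5]1[CH:3]=[C:2]2c1cccs1`

`C[c:9]1[cH:1][cH:8]c(=O)o[cH:5]1.FC(F)(F)[C:2]#[CH:3]>>C[C:9]1=[CH:1][C@@H:8]2C(=O)O[C@H:5]1[CH:3]=[C:2]2C(F)(F)F`

The two reactions drawn here belong to one class: read from left to right, each is a Diels-Alder reaction of a 2-pyrone with an alkyne.

The single change between the two structures is the group on C2 of the alkyne: the 2-thienyl member carries a 2-thienyl group there, and the trifluoromethyl member carries a trifluoromethyl group. The 2-thienyl group is a five-membered thiophene ring, joined through the carbon beside its sulfur atom. The trifluoromethyl group is one carbon bearing three fluorine atoms. Each alkyne is terminal, with hydrogen on C3. The pyrone partner is common to both members. It is a six-membered ring of five carbon atoms and one oxygen atom, with a carbonyl group on a carbon beside that oxygen and a methyl group on another ring carbon. Around the ring, C5 stands beside the ring oxygen, and C9, which bears the methyl group, C1 and C8 come next, with C8 joined to the carbonyl carbon. In both members, two bonds form: C8-C2 and C5-C3. No bond breaks as drawn. C2-C3 drops to a double bond, C1-C9 rises to a double bond, and C8-C1 and C9-C5 drop to single bonds. The changed group therefore sits directly on a reacting atom, C2. Each product is a bicyclic lactone with C8 and C5 as bridgeheads, linked by three bridges: C1-C9, C2-C3, and the carbonyl carbon with the ring oxygen.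

No structure is optimised anew in the solvent model: the geometries are the gas-phase ones; for either member a barrier is the height above the separated molecules; which barrier is the lower is said only for gaps over 1.0 kcal/mol; all barriers here are electronic energies from one level, B3LYP-D3(BJ)/def2-SVP.

In the gas phase the barrier is 16.1 kcal/mol for the 2-thienyl member and 15.5 kcal/mol for the trifluoromethyl member: 0.6 kcal/mol apart, and so too close to call.

For the 2-thienyl member the barrier in a conductor-like polarizable continuum model of acetonitrile is 16.6 kcal/mol, for the trifluoromethyl member it is 15.5 kcal/mol; between the two lies a gap of 1.1 kcal/mol, the trifluoromethyl member being the lower.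

Going from the gas phase to the conductor-like model of acetonitrile, the barrier of the 2-thienyl member moves by +0.5 kcal/mol, that of the trifluoromethyl member by 0.0 kcal/mol; the gap, the trifluoromethyl member's barrier less the 2-thienyl member's, goes from -0.6 kcal/mol to -1.1 kcal/mol: a move of 0.5 kcal/mol.

Over 533 counted pairs, made of 315 reactions of this class, a single barrier moves by a median of 1.2 kcal/mol, the gap of a pair by a median of 0.5 kcal/mol, signs left aside; eight of ten gaps keep within 0.9 kcal/mol; the order that is called in the gas phase, in 344 pairs, stands in the conductor-like model of acetonitrile in 308, is turned round in none and is too close to call in 36; this pair is among those counted.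

For a further pair of this class, carry the gap over from the gas phase to the conductor-like model of acetonitrile unchanged and allow 0.9 kcal/mol, which covers eight cases of ten; the barriers themselves move at least twice as far: 1.2 kcal/mol in the median against 0.5 kcal/mol; these numbers are on the change of medium alone, not on how true the continuum model is.

This pair's own move of the gap, 0.5 kcal/mol, lies within the 0.9 kcal/mol of eight in ten; and an order that cannot be called in the gas phase is called in the conductor-like model of acetonitrile: the lower barrier is the trifluoromethyl member's.

How often such an estimate holds was counted on some computed cases of the class; for further cases it may hold less often.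

With the geometries unchanged, a better level, ωB97M-V/def2-TZVP, gives gas-phase barriers of 24.9 kcal/mol for the 2-thienyl member and 19.7 kcal/mol for the trifluoromethyl member. By those values the trifluoromethyl member has the lower barrier.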